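Start with what sits around the reacting atoms in `CS[C:9](=[S:3])[O:4][C@:7](C)(C(C)=O)[CH3:8]>>CS[C:9]([SH:3])=[O:4].CC(=O)[C:7](C)=[CH2:8]`. C7 carries a methyl group and an acetyl group, and it is bonded to O4 and to the methyl carbon C8, which holds H8. O4 leads on to C9, and C9 bears the doubly bonded sulfur S3 and a second sulfur with a methyl group on it.

What has to change? The S3-H8 bond forms. The C8-H8 and C7-O4 bonds break. C8-C7 rises to a double bond, O4-C9 rises to a double bond, and C9-S3 drops to a single bond. As drawn, from left to right, this step is a Chugaev elimination.

What would you predict from the structures alone? The forecaster reasoned that a tertiary C7 could carry partial positive charge in the transition state. It expected this to make the cleavage of the carbon-oxygen bond easier. For the overall energy, swapping a carbon-sulfur double bond for a carbon-oxygen double bond should pay strongly. Swapping a carbon-hydrogen bond for a sulfur-hydrogen bond should cost energy, and so should swapping a carbon-oxygen single bond for a carbon-carbon pi bond. The forecaster concluded that the conjugated product should tip the balance downhill.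

So how high is the barrier? First fix the terms: energies are given in electronic energy at ωB97M-V/def2-TZVP//B3LYP-D3(BJ)/def2-SVP in the gas phase, unless something else is named, and a barrier is counted from the reactant at its lowest located minimum. The calculation gives a barrier in electronic energy above the reactant at its lowest located minimum at ωB97M-V/def2-TZVP//B3LYP-D3(BJ)/def2-SVP in the gas phase that comes to 37.7 kcal/mol. On the height of this climb, the blind forecast of 33.0 kcal/mol for the barrier in electronic energy above the reactant at its lowest located minimum at ωB97M-V/def2-TZVP//B3LYP-D3(BJ)/def2-SVP in the gas phase came out 4.7 kcal/mol too low.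

Now leave the bare electronic energy behind. Zero-point energy is the vibrational energy that a molecule keeps even at absolute zero. Including it, you arrive at a barrier in electronic energy with zero-point energy above the reactant at its lowest located minimum at ωB97M-V/def2-TZVP//B3LYP-D3(BJ)/def2-SVP in the gas phase that comes to 34.6 kcal/mol. Enthalpy brings a barrier in enthalpy above the reactant at its lowest located minimum at ωB97M-V/def2-TZVP//B3LYP-D3(BJ)/def2-SVP in the gas phase that comes to 34.4 kcal/mol. Free energy is next, with a barrier in free energy (harmonic, 1 atm) above the reactant at its lowest located minimum at ωB97M-V/def2-TZVP//B3LYP-D3(BJ)/def2-SVP in the gas phase that comes to 34.5 kcal/mol. What do the low modes do? Their treatment gives a barrier in free energy (low modes after Grimme, 1 atm) above the reactant at its lowest located minimum at ωB97M-V/def2-TZVP//B3LYP-D3(BJ)/def2-SVP in the gas phase that comes to 34.7 kcal/mol. And the standard state? There you can read a barrier in free energy (low modes after Grimme, 1 M) above the reactant at its lowest located minimum at ωB97M-V/def2-TZVP//B3LYP-D3(BJ)/def2-SVP in the gas phase that comes to 34.7 kcal/mol.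

What if you change the method and keep the geometries? With the saddle point and the minima on both sides kept as optimised at B3LYP-D3(BJ)/def2-SVP, the barrier in electronic energy above the reactant at its lowest located minimum in the gas phase comes to 29.7 kcal/mol at B3LYP-D3(BJ)/def2-SVP, 32.9 kcal/mol at PBE0-D3(BJ)/def2-SVP, 34.3 kcal/mol at ωB97X-D/6-311+G(d,p), 36.5 kcal/mol at ωB97X-D/def2-SVP and 37.7 kcal/mol at ωB97M-V/def2-TZVP.

Solvent comes last. Going from the gas phase to the SMD (solvation model based on density) continuum model of acetonitrile at B3LYP-D3(BJ)/def2-SVP, in electronic energy, lowers the barrier, counted from the reactant at its lowest located minimum, by 1.6 kcal/mol. Going from the gas phase to the SMD (solvation model based on density) continuum model of toluene at B3LYP-D3(BJ)/def2-SVP, in electronic energy, moves the barrier, counted from the reactant at its lowest located minimum, by 0.6 kcal/mol, which counts as about the same.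

Where does the step lead? The path closes with a reaction energy of 1.9 kcal/mol in electronic energy between the minima at the two ends of the path at ωB97M-V/def2-TZVP//B3LYP-D3(BJ)/def2-SVP in the gas phase. The products stand at a reaction energy of 10.5 kcal/mol in electronic energy between the separate, relaxed molecules of the two sides at ωB97M-V/def2-TZVP//B3LYP-D3(BJ)/def2-SVP in the gas phase. The blind forecast of -5.0 kcal/mol for the reaction energy in electronic energy between the separate, relaxed molecules of the two sides at ωB97M-V/def2-TZVP//B3LYP-D3(BJ)/def2-SVP in the gas phase came out 15.5 kcal/mol too low.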